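The bonds that form and break come first in this account of one step at palladium: `[Pd:6]([Cl:2])(<-[P:5](c1c(cccc1)-c1c(OC)cccc1OC)(C1CCCCC1)C1CCCCC1)[CH2:3][CH2:4]c1ccc([N+]([O-])=O)c(Nc2ccc(F)cc2)n1>>[PdH:6]<-1([Cl:2])(<-[P:5](C2CCCCC2)(C2CCCCC2)c2ccccc2-c2c(cccc2OC)OC)<-[CH2:3]=[CH:4]1c1nc(c(cc1)[N+]([O-])=O)Nc1ccc(F)cc1`. In the drawing Pd6-H4 forms while C4-H4 breaks; C4 joins Pd6 as part of the bound alkene. The step is a beta-hydride elimination at palladium. Arrows in the drawing mark ligand atoms that lend electrons to the metal, and neighbouring carbons with arrows are held side-on as one unit. A neural network potential named OrbMol v2 yielded the energies and coordinates.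

The drawing settles the inventory of the metal. The ligands of Pd6 at the start include a dimethoxybiphenylyl dicyclohexylphosphine and chloride. The far ring of the biaryl carries its methoxy groups on both carbons flanking the ring junction, and both cyclohexyl rings sit directly on P5. The remaining partner of Pd6 in the start drawing is the alkyl chain, which begins at the methylene carbon C3 and continues to the methylene carbon C4. That carbon bears a pyridine ring, attached next to the ring nitrogen. The same ring holds a nitro group and, between the nitro group and the ring nitrogen, an amine nitrogen carrying a fluorophenyl ring.

The drawing leaves several matters open. Does the hydrogen sit on C4 alone until the step begins, or is the metal already in touch with it? The drawing leaves it out, but at the start H4 and C4 are already held by Pd6, an agostic contact. Which groups face each other across Pd6, and does the end form reorganise around the metal? On Pd6, C3 lies opposite P5 at the start and the former H4 opposite Cl2 at the end; rearranged forms were not computed.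

How far has the hydrogen travelled at the top: does H4 belong to C4 there, or to Pd6? C4-H4 runs from 1.23 Å at the outset to 1.61 Å at the top. At the top Pd6-H4 is 1.56 Å, at the finish 1.53 Å. Does C4 keep its hold on the metal while the hydrogen moves? Pd6-C4 is 2.25 Å at the outset and 2.23 Å at the top. What happens to C3, and to the link that becomes the alkene? Pd6-C3 goes from 2.03 Å through 2.14 Å at the top to 2.32 Å. C3-C4 passes from 1.47 Å at the outset to 1.40 Å at the top and to 1.36 Å at the finish. Do the phosphine and the chloride stay fixed meanwhile? Pd6-P5 is 2.32 Å at the top, against 2.38 Å at the outset and 2.27 Å at the finish. Pd6-Cl2 comes to 2.37 Å at the top, against 2.32 Å at the outset and 2.40 Å at the finish.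

OrbMol v2 imitates ωB97M-V/def2-TZVPD; a small network taught at this level on like steps corrected the electronic energies. What does the step cost, and where does its end stand against its start? Barriers count from the starting minimum, in gas-phase electronic energy. The hydrogen shift crosses a barrier of 1.4 kcal/mol. The path was followed from one starting conformer. Counted from the start, the final form is 2.8 kcal/mol lower. How much weight do these figures carry? In one direction, forward or back, the barrier lies near the method's error. Electronic energies include no zero-point energy, while a hydrogen moves in this step.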